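The bonds to make and break can be read off `Clc1ccc([N+:6]([BH3-:7])=[CH2:1])cc1>>Clc1ccc([N:6]([BH2:7])[CH3:1])cc1`: H7-C1 forms and B7-H7 breaks.

The step drawn here, read from left to right, is a hydride shift from boron to carbon in the Lewis adduct of a borane and an imine. The step starts from the Lewis adduct of the borane and the imine, and the B-N bond stays; the saddle point and the path are computed here for that adduct alone, in the gas phase.

N6 carries three groups: the chlorophenyl ring, C1 as a methylene end, and B7 with its three hydrogens. On the left N6 bears the formal plus charge and B7 the formal minus charge; on the right both charges are gone. C1-N6 drops to a single bond, and C1 ends as a methyl carbon. H7 travels between two atoms that are both attached to N6. What does the structure look like at the top of the path: how far has H7 moved from B7, and how close has it come to C1?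

The saddle point has H7-C1 at 1.99 Å and B7-H7 at 1.26 Å at the transition state. Those distances stand beside a B7-H7 distance of 1.22 Å at the reactant end of the path and an H7-C1 distance of 1.10 Å at the product end of the path.

By bond order is meant the Wiberg bond order in the IAO basis, by charge the IAO charge, at B3LYP-D3(BJ)/def2-SVP. In those terms, how much of each bond's change has happened at the saddle point? H7-C1 has made 10% of its change in bond order at the transition state, and B7-H7 has made 18% of its change in bond order. On average the two forming and breaking bonds stand at 14% of their change in bond order, and this is an early transition state.

And the two bonds that join C1 and B7 to N6? The same structure has a bond order of 1.50 for C1-N6 at the transition state and a bond order of 0.68 for B7-N6.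

Which motion carries the structure over the top? The saddle point has a single imaginary frequency of 440i cm-1. In that mode, H7-C1 makes up 98% of the stretching of the two forming and breaking bonds in the imaginary mode, and B7-H7 makes up 2% of the stretching of the two forming and breaking bonds in the imaginary mode.

Does the path pause anywhere on the way? In the calculation, along the path the bonds change in one stage.

How high is the top, then? For the energies, unless the sentence names something else, read every energy as electronic energy at B3LYP-D3(BJ)/def2-TZVP on geometries from B3LYP-D3(BJ)/def2-SVP in the gas phase and every barrier as measured from the reactant at its lowest located minimum. In the calculation, level after level on the same structures (the saddle point and the minima on both sides, from B3LYP-D3(BJ)/def2-SVP), the barrier in electronic energy above the reactant at its lowest located minimum in the gas phase reads 26.6 kcal/mol at B3LYP-D3(BJ)/def2-SVP, 26.5 kcal/mol at M06-2X/6-311+G(d,p), 27.0 kcal/mol at M06-2X/6-31G(d), 26.4 kcal/mol at ωB97X-D/6-311+G(d,p) and 26.9 kcal/mol at B3LYP-D3(BJ)/def2-TZVP.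

Does a surrounding medium alter that height? At B3LYP-D3(BJ)/def2-SVP, in electronic energy, the SMD (solvation model based on density) continuum model of acetonitrile in place of the gas phase raises the barrier, counted from the reactant at its lowest located minimum, by 3.3 kcal/mol.

Where does the step end? The computed profile closes with a reaction energy of -30.9 kcal/mol between the reactant and the product, each at its lowest located minimum, in electronic energy at B3LYP-D3(BJ)/def2-TZVP//B3LYP-D3(BJ)/def2-SVP in the gas phase.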